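We put the two reactants on the board, `CN(C)C(C)(C)[C:2](N)=[O:3]` and `[H][H]`, and next to them the product `CN(C)C(C)(C)[CH:2](N)[OH:3]`. The forecaster thought at once of a direct addition of the hydrogen molecule across the carbon-oxygen double bond of the amide. What the drawings say is plain. C2-Ha forms, O3-Hb forms, and Hb-Ha breaks. The four named atoms C2, O3, Hb and Ha make a ring of four at the transition state, and one molecule stands on the product side.

Now the forecaster's reasoning, as we retell it. The forecaster pictured the polarised carbonyl group steering the hydride-like hydrogen toward the carbon and the proton-like hydrogen toward the oxygen. It reasoned that an uncatalysed four-centre addition would demand that a very strong bond between the two hydrogens be almost given up before either new bond is well made, so the climb should be very high. The forecaster argued that the amino group on the carbonyl carbon would donate into the carbonyl, and that reaching the saddle point would cost the amide this stabilisation. The forecaster judged that the quaternary carbon next door could offer no conjugative help. In the forecaster's view the dimethylamino nitrogen would be too distant from the oxygen to assist the proton, a premise that is probably mistaken, since that nitrogen sits on the carbon next to the carbonyl and can come within hydrogen-bonding reach of a proton on the oxygen. The forecaster assumed that the product would not be preferred over amide and hydrogen, so the transition state should look like the product. From there it expected a stretched bond between the two hydrogens and an oxygen-hydrogen contact somewhat elongated against a finished bond.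

We turn to the geometry of the four-membered ring. The calculation gives lengths of 1.88 Å for C2-Ha and 1.16 Å for O3-Hb and 1.19 Å for Hb-Ha at the transition state. Before we talk about how much bonding sits in those distances, a word on definitions: charges are IAO charges and bond orders are Wiberg bond orders in the IAO basis, at B3LYP-D3(BJ)/def2-SVP on the data set's geometries. In the ring the calculation finds C2-Ha with a bond order of 0.23 at the transition state, O3-Hb with a bond order of 0.44 and Hb-Ha with a bond order of 0.31. The carbonyl bond itself appears as C2-O3 with a bond order of 1.13. On how far each of the three has come: C2-Ha stands at 24% of its change in bond order, O3-Hb stands at 51% of its change in bond order, and Hb-Ha stands at 69% of its change in bond order. On the carbon end of the ring: O3-Hb is further along than C2-Ha at the transition state, and at the transition state, Hb-Ha is further along than C2-Ha. For the three as a group, the three forming and breaking bonds have made 48% of their change in bond order on average at the transition state, and the calculation gives a synchronicity of 0.75 at the transition state. Where does the charge sit on the two hydrogens? The calculation puts a charge of -0.40 e on Ha at the transition state and a charge of 0.29 e on Hb. On the carbonyl pair it puts a charge of -0.59 e on O3 and a charge of 0.44 e on C2.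

Now we need energies, and for those a convention: energies are given in electronic energy at B3LYP-D3/TZVP in the gas phase, unless something else is named, and a barrier is counted from the separate reactants, each as the data set optimised it on its own. The energies are the RGD1 data set's own, at B3LYP-D3/TZVP; the set assigned the saddle point to this reaction with a trained classifier and reports no path followed from it at a DFT level; bond orders and charges are ours, at B3LYP-D3(BJ)/def2-SVP on the data set's geometries. For the addition the calculation gives a barrier in electronic energy at B3LYP-D3/TZVP in the gas phase (above the separate reactants, each as the data set optimised it on its own) that comes to 72.3 kcal/mol. Between the two sides it gives a -0.2 kcal/mol reaction energy in electronic energy at B3LYP-D3/TZVP in the gas phase (between the molecules of the two sides, each as the data set optimised it on its own). For the way back, the hemiaminal giving up its hydrogen molecule, it gives a reverse barrier of 72.4 kcal/mol in electronic energy at B3LYP-D3/TZVP in the gas phase (above the product as the data set optimised it on its own).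

That leaves us the verdicts, item by item. On the height of the climb: the blind forecast of 87.0 kcal/mol for the barrier in electronic energy at B3LYP-D3/TZVP in the gas phase (above the separate reactants, each as the data set optimised it on its own) came out 14.7 kcal/mol too high. On the bond to oxygen: the blind forecast of 1.25 Å for O3-Hb at the transition state came out 0.09 Å too long, which counts as a hit. On the bond between the two hydrogens: the forecast of 1.08 Å for Hb-Ha came out 0.11 Å too short, which counts as a hit. On the look of the saddle point: the blind forecast that the transition state would be late does not hold: the transition state is central.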